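On seeing `CCCC(C)(N)N=O` and its two products, `C=C(C)N` and `CCN=O`, the forecaster thought of a shift of an alkyl group from carbon to nitrogen coupled to a fragmentation of the carbon skeleton. The labelled reaction is `C[CH2:3][CH2:8][C:9](C)(N)[N:6]=O>>C[C:9](N)=[CH2:8].C[CH2:3][N:6]=O`. As drawn, C3-N6 forms, C8-C3 breaks, C9-N6 breaks, and C9-C8 rises to a double bond. The four reacting atoms C3, C8, C9 and N6 make up a four-membered ring at the transition state.

The forecaster reasoned that a ring of four atoms would give poor orbital overlap. It reasoned that both sigma bonds would be stretched before the new sigma and pi bonds gave much back. The forecaster held that the amino group on C9 would stabilise positive character developing there, and that the methyl group on C9 would add to this. The forecaster pictured the lone pair on N6 reaching toward C3 even with the link from N6 to C9 loosened. It thought that the methyl group on C3 should ease the migration. The forecaster concluded that these helps would leave a demanding barrier in place. For the geometry, the forecaster expected both breaking bonds to be stretched beyond their normal lengths. It expected the carbon-carbon bond to be the more stretched of the two, because it mistakenly thought that bond the weaker partner, when in the reactant the bond from carbon to the nitroso group is much the weaker. The forecaster judged that the transition state should be central.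

Now the calculation, beginning with the geometry of the four-membered ring. The saddle point shows 2.19 Å for C3-N6 and 2.34 Å for C8-C3 and 1.82 Å for C9-N6 at the transition state. A word on definitions comes next: by bond order is meant the Wiberg bond order in the IAO basis, by charge the IAO charge, at B3LYP-D3(BJ)/def2-SVP on the data set's geometries. For the two breaking bonds, the bond order of C9-N6 at the transition state, 0.53, is larger than that of C8-C3, 0.37. The forming bond appears as C3-N6 with a bond order of 0.40 at the transition state, and beside it stands C9-C8 with a bond order of 1.21. On how far each breaking bond has come: C8-C3 has made 64% of its change in bond order, and C9-N6 has made 44% of its change in bond order. For the forming bond, C3-N6 has made 40% of its change in bond order. Over all three, the three forming and breaking bonds have made 49% of their change in bond order on average. The calculation also gives a synchronicity of 0.85 at the transition state.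

The question of height needs a convention: the level is B3LYP-D3/TZVP in the gas phase and the energies are given in electronic energy, unless something else is named; a barrier is counted from the reactant as the data set optimised it on its own. The energies are the RGD1 data set's own, at B3LYP-D3/TZVP; the set assigned the saddle point to this reaction with a trained classifier and reports no path followed from it at a DFT level; bond orders and charges are ours, at B3LYP-D3(BJ)/def2-SVP on the data set's geometries. The calculation gives a 63.2 kcal/mol barrier in electronic energy at B3LYP-D3/TZVP in the gas phase (above the reactant as the data set optimised it on its own). Between the two sides it gives a reaction energy of 18.9 kcal/mol in electronic energy at B3LYP-D3/TZVP in the gas phase (between the molecules of the two sides, each as the data set optimised it on its own). For the back reaction it gives a 44.3 kcal/mol reverse barrier in electronic energy at B3LYP-D3/TZVP in the gas phase (above the separate products, each as the data set optimised it on its own).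

The verdicts can be taken item by item. On the barrier, the blind forecast of 62.0 kcal/mol for the barrier in electronic energy at B3LYP-D3/TZVP in the gas phase (above the reactant as the data set optimised it on its own) came out 1.2 kcal/mol too low, which counts as a hit. On the carbon-carbon bond that breaks, the blind forecast of 2.15 Å for C8-C3 at the transition state came out 0.19 Å too short. On the carbon-nitrogen bond that breaks, the forecast of 2.05 Å for C9-N6 came out 0.23 Å too long. On the position of the saddle point, the blind forecast that the transition state would be central holds: this is a central transition state.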